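Which bonds change in the step `O=[C:7]=[CH:4]c1cccs1.FC(F)(F)c1cccc([CH:5]=[O:9])c1>>O=[C:7]1[C@@H:4](c2cccs2)[C@@H:5](c2cccc(C(F)(F)F)c2)[O:9]1`, and how high is its barrier?

The bonds to be made are C4-C5 and C7-O9, so two bonds form. None is broken outright: C4-C7 drops to a single bond, and C5-O9 drops to a single bond.

Now the reactants. `O=[C:7]=[CH:4]c1cccs1` is a ketene: C7 is its central carbon, doubly bonded to C4 on one side and to the carbonyl oxygen on the other. C4 carries one hydrogen and a thiophene ring, joined through the ring carbon next to sulfur. `[O:9]=[CH:5]c1cccc(C(F)(F)F)c1` is an aldehyde: C5 carries one hydrogen, is doubly bonded to O9 and is attached to a benzene ring, and that ring has a trifluoromethyl group meta to C5.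

Each reactant offers one double bond to the new ring: C4-C7 from the ketene and C5-O9 from the aldehyde. The ketene's other double bond, the one to the carbonyl oxygen, stays in place and becomes the carbonyl group of the product. Joining C4 to C5 and O9 to C7 links the two molecules at both ends, so a ring closes.

Reading round the product `O=[C:7]1[O:9][C@H:5](c2cccc(C(F)(F)F)c2)[C@@H:4]1c1cccs1`, one meets C7, C4, C5 and O9 in a four-membered ring, a lactone whose carbonyl carbon is C7. Counting neighbours tells the same thing atom by atom: C4 goes from three neighbours to four, C5 from three to four, C7 from two to three and O9 from one to two. No atom leaves, and the product holds every atom of both reactants. C4 keeps its hydrogen and its thiophene ring, and C5 keeps its hydrogen and its substituted benzene ring. Both carbons are stereocentres in the product as drawn.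

Each number in a solvent rests on single points at the gas-phase geometries, in electronic energy at B3LYP-D3(BJ)/def2-SVP, and is set against the gas phase; the barrier is counted from the complex of the two partners; up to 0.5 kcal/mol counts as about the same. The calculation gives a barrier of 18.5 kcal/mol in the gas phase. The conductor-like model lowers the barrier by 1.8 kcal/mol in acetonitrile and lowers it by 0.8 kcal/mol in toluene. SMD lowers the barrier by 2.2 kcal/mol in acetonitrile and lowers it by 0.8 kcal/mol in toluene. Which of the two continuum models is used, the conductor-like one or SMD, moves the barrier by no more than 0.5 kcal/mol for either solvent. The charges are IAO charges. The labelled atoms are, as drawn, the ketene carbons C4 and C7 and the aldehyde atoms C5 and O9; at them C4-C5 and C7-O9 form, while C4-C7 and C5-O9 each drop to a single bond. The labelled atoms bear 0.18 e less charge, whatever its sign, at the transition state than at the reactant end of the path. Of every 100 steps computed alike whose labelled atoms bear over 0.10 e less charge, signs aside, at the transition state, acetonitrile in the conductor-like model lowers the barrier in 30, leaves it about the same in 35 and raises it in 35: this step is one of the 30 with the lower barrier; in SMD acetonitrile lowers this step's barrier. On the same geometries the more reliable ωB97M-V/def2-TZVP puts this step's gas-phase barrier about 9 kcal/mol higher than B3LYP-D3(BJ)/def2-SVP does, which would make it about 28 kcal/mol.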